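Look at the two reactants with me, `C=[CH:2][O:3]C` and `N/[CH:9]=[CH:1]\N`, and at the product `C=[CH:2][C@@H:9](N)[C@@H:1](N)[O:3]C`. The forecaster thought at once of a group transfer through four centres. In the forecaster's view the methoxy oxygen would change carbons while a new carbon-carbon bond was made beside it.

What can you read off the drawings yourself? C2-C9 forms. O3-C1 forms. C2-O3 breaks. C1-C9 is drawn double in the reactant and single in the product, so it drops to a single bond. The reacting atoms C2, O3, C1 and C9 make a ring of four atoms at the transition state.

How high did the forecaster put the barrier? It reasoned that a four-membered ring of this kind should be poorly served by its orbitals in a thermal reaction, so the climb was expected to be costly. The forecaster judged that both reactants would push electrons the same way, so that polar help should be slight. It thought that the amino group on C1 could steady positive character there as the oxygen arrived. It also thought that a vinyl group on C2 might spread charge as the bond to oxygen gave, but that premise was mistaken: C2 is itself a vinylic carbon and carries no vinyl group.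

Where would the saddle point lie? The forecaster assumed that the two sides would differ only slightly in energy and that all the bond changes would be coupled. From that it expected a central transition state. The forecaster pictured the breaking bond to oxygen as stretched beyond its normal length. It expected the forming bond to oxygen to be the longer of the two.

Now to the saddle point itself. The calculation gives lengths of 1.61 Å for C2-C9 and 2.22 Å for O3-C1 and 1.69 Å for C2-O3 at the transition state. To speak of how far each bond has come you need a convention: the bond orders are of Wiberg's kind, in the IAO basis and the charges are IAO charges, at B3LYP-D3(BJ)/def2-SVP on the data set's geometries. On the new carbon-carbon bond, C2-C9 has made 84% of its change in bond order at the transition state. On the two bonds to oxygen, C2-O3 has made 46% of its change in bond order, and O3-C1 has made 21% of its change in bond order. Over the whole set, the three forming and breaking bonds have made 50% of their change in bond order on average. For the former double bond the calculation gives a C1-C9 bond order of 1.04. Where does the charge sit? The calculation puts -0.51 e on O3 and 0.13 e on C1.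

Next come the energies, and here you need a second convention: unless something else is named, an energy here is an electronic energy at B3LYP-D3/TZVP in the gas phase, and a barrier is counted from the separate reactants, each as the data set optimised it on its own. The energies are the RGD1 data set's own, at B3LYP-D3/TZVP; the set assigned the saddle point to this reaction with a trained classifier and reports no path followed from it at a DFT level; bond orders and charges are ours, at B3LYP-D3(BJ)/def2-SVP on the data set's geometries. For the forward direction the calculation gives a barrier of 47.1 kcal/mol in electronic energy at B3LYP-D3/TZVP in the gas phase (above the separate reactants, each as the data set optimised it on its own). Between the two sides it gives a reaction energy of -17.9 kcal/mol in electronic energy at B3LYP-D3/TZVP in the gas phase (between the molecules of the two sides, each as the data set optimised it on its own). At this level the calculation puts the two sides further apart in energy than the forecaster assumed. For the way back it gives a reverse barrier of 65.0 kcal/mol in electronic energy at B3LYP-D3/TZVP in the gas phase (above the product as the data set optimised it on its own).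

What became of each guess? On the height of the climb: the blind forecast of 48.0 kcal/mol for the barrier in electronic energy at B3LYP-D3/TZVP in the gas phase (above the separate reactants, each as the data set optimised it on its own) came out 0.9 kcal/mol too high, which counts as a hit. On the place of the saddle point: the blind forecast that the transition state would be central holds: the saddle point is central. On the forming bond to oxygen: the blind forecast of 2.05 Å for O3-C1 at the transition state came out 0.17 Å too short. On the breaking bond to oxygen: the forecast of 1.95 Å for C2-O3 came out 0.26 Å too long.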